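`c1ccc([C@H:3]([F:6])[CH2:8][SiH3:2])nc1`

What does exchanging the 2-pyridyl group on C3 for a cyclobutyl group do to the barrier and the transition state of the reaction drawn next?

Both reactions keep the same reacting core: C3 carries F6 and one hydrogen, its neighbour C8 is a methylene carbon, and C8 carries the silyl group around Si2. The 2-pyridyl member reacts as `c1ccc([C@H:3]([F:6])[CH2:8][SiH3:2])nc1>>[F:6][SiH3:2].c1ccc([CH:3]=[CH2:8])nc1`, the cyclobutyl member as `C1CC([C@@H:3]([F:6])[CH2:8][SiH3:2])C1>>[F:6][SiH3:2].C1CC([CH:3]=[CH2:8])C1`. In both, Si2-F6 forms, Si2-C8 and C3-F6 break, and C8-C3 rises to a double bond; the small product is `[F:6][SiH3:2]` each time. The one difference is the group on C3. The 2-pyridyl group is a six-membered ring with one nitrogen atom, bound through the ring carbon next to that nitrogen; the cyclobutyl group is a saturated four-membered carbon ring. Either group sits directly on a reacting atom: C3 is the carbon whose bond to F6 breaks and whose bond to C8 gains double-bond character.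

Two things are open. What does the exchange do to the barrier? And what does it do to the bonds and charges at the transition state?

Unless something else is named, an energy here is an electronic energy at ωB97M-V/def2-TZVP on geometries from B3LYP-D3(BJ)/def2-SVP in the gas phase, and a barrier is counted from the reactant at its lowest located minimum. For the two barriers, from the 2-pyridyl member to the cyclobutyl member the barrier in electronic energy above the reactant at its lowest located minimum at ωB97M-V/def2-TZVP//B3LYP-D3(BJ)/def2-SVP in the gas phase goes down by 2.6 kcal/mol, from 32.9 kcal/mol to 30.3 kcal/mol.

Now the transition states. By bond order is meant the Wiberg bond order in the IAO basis, by charge the IAO charge, at B3LYP-D3(BJ)/def2-SVP. The group stands on C3. The next bond to ask about is C3-F6, set against the other breaking bond, Si2-C8. Which of the two has come further in each member? C3-F6 is further along than Si2-C8 at the transition state of the 2-pyridyl member. Turning to the cyclobutyl member, at the transition state of the cyclobutyl member, Si2-C8 is less advanced than C3-F6.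

How do the two members compare on the progress of each bond, Si2-F6 included, and on the charges of Si2, C8 and F6? The two members are about the same in the share of its change in bond order that Si2-F6 has made, the share of its change in bond order that Si2-C8 has made, the share of its change in bond order that C3-F6 has made, the charge on Si2, the charge on C8 and the charge on F6, all at the transition state.

That leaves C3 itself, the atom carrying the varied group. What charge does it hold at the saddle point? The charge on C3 at the transition state of the cyclobutyl member, 0.14 e, is more positive than that at the transition state of the 2-pyridyl member, 0.11 e. Where on the path does the saddle point lie? The transition state is central in both members.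

Each step ends in a ring bearing a vinyl group, `C=Cc1ccccn1` and `C=CC1CCC1`, beside the same small product. How do the two ends compare? The reaction energy in electronic energy between the separate, relaxed molecules of the two sides at ωB97M-V/def2-TZVP//B3LYP-D3(BJ)/def2-SVP in the gas phase for the 2-pyridyl member, -12.8 kcal/mol, is lower than that for the cyclobutyl member, -11.0 kcal/mol.

One further comparison of barriers remains. The barrier in electronic energy above the reactant at its lowest located minimum at B3LYP-D3(BJ)/def2-SVP in the gas phase for the cyclobutyl member, 33.5 kcal/mol, is lower than that for the 2-pyridyl member, 34.8 kcal/mol.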